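Student: When the nitrile oxide `CC(=O)C#[N+][O-]` meets the alkene `O=C/C=C/C(F)(F)F`, what happens to the bonds on the way to the ring, and how high is the hill?

Let us begin with the bonds, using the labelled drawing `CC(=O)[C:2]#[N+:8][O-:6].O=C/[CH:5]=[CH:9]/C(F)(F)F>>CC(=O)[C:2]1=[N:8][O:6][C@@H:9](C(F)(F)F)[C@@H:5]1C=O`. Two bonds have to be made. C2-C5 forms between the carbon of the nitrile oxide and the alkene carbon that bears the aldehyde group. O6-C9 forms between the oxide oxygen and the alkene carbon that bears the trifluoromethyl group. Nothing is broken outright. C2-N8 is drawn triple in the reactant and drops to a double bond in the product. C5-C9 is the alkene double bond and drops to a single bond. The product `CC(=O)[C:2]1=[N:8][O:6][C@@H:9](C(F)(F)F)[C@@H:5]1C=O` is a ring of five members in which the acetyl group stays on C2, the aldehyde group on C5 and the trifluoromethyl group on C9. The reacting atoms C2, N8, O6, C9 and C5 close a ring of five atoms at the saddle point.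

From the drawing alone several things stay open, and I would put them as questions. Does the path run through one stage or through several? Where on it does the transition state lie? How far have the two new bonds come at the points we look at? And how high is the barrier?

Two conventions before any number. For the bonds, the bond orders are of Wiberg's kind, in the IAO basis. For the energies, the level is B3LYP-D3(BJ)/def2-SVP in the gas phase and the energies are given in electronic energy, unless something else is named; a barrier is counted from the complex of the two partners.

On the shape of the route, the path has a single stage. Now walk along it from the reactant end. The thing to look at is the pair of gaps that must close, from C2 to C5 and from O6 to C9, along with the energy at that place. In the calculation, at 26% of the stretch of the path in which the bonds change the electronic energy at B3LYP-D3(BJ)/def2-SVP in the gas phase is 11.1 kcal/mol above the complex of the two partners, with C2-C5 at 2.31 Å (bond order 0.18), O6-C9 at 2.41 Å (0.15).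

Where is the top? On this route the transition state lies at 34% of the stretch of the path in which the bonds change, and judged by how far the bond changes have come, the transition state is early.

You will ask when each new bond is at the middle of its change. For the carbon-carbon bond, C2-C5 reaches half of its change at 49% of the stretch of the path in which the bonds change. For the bond to oxygen, O6-C9 reaches half of its change at 57% of that stretch.

Next, move on toward the product end and look at the same two distances again, and at the side of the complex on which the energy now stands. The computed path shows that at 77% of the stretch of the path in which the bonds change the electronic energy at B3LYP-D3(BJ)/def2-SVP in the gas phase is 11.8 kcal/mol below the complex of the two partners, with C2-C5 at 1.67 Å (bond order 0.84), O6-C9 at 1.90 Å (0.66).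

That leaves your question about the hill itself. The saddle point on this path gives a barrier of 11.5 kcal/mol in electronic energy above the complex of the two partners at B3LYP-D3(BJ)/def2-SVP in the gas phase. Energies taken on the same geometries with the second method give a barrier of 13.3 kcal/mol in electronic energy above the complex of the two partners at ωB97M-V/def2-TZVP//B3LYP-D3(BJ)/def2-SVP in the gas phase.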